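`Fc1cc(F)cc([C:9](=[O:6])[N-:5][N+:8]#[C:3]c2ccccc2)c1`

What barrier does the following step have in each of two calculations on one set of geometries, and what does that say for a next step of its class?

A phenyl ring sits on C3, and a phenyl ring with two fluorine atoms, each meta to the point of attachment, sits on C9 in the step `Fc1cc(F)cc([C:9](=[O:6])[N-:5][N+:8]#[C:3]c2ccccc2)c1>>Fc1cc(F)cc(-[c:9]2[o:6][c:3](-c3ccccc3)[n:8][n:5]2)c1`. As drawn, from left to right, this step is a ring closure of an N-acyl nitrile imine to a 1,3,4-oxadiazole.

The reactant `[O:6]=[C:9]([N-:5][N+:8]#[C:3]c1ccccc1)c1cc(F)cc(F)c1` is an open chain of five atoms running from O6 to C3: O6 is double-bonded to C9, C9 is single-bonded to N5, N5 is single-bonded to N8, and N8 is triple-bonded to C3. The chain carries two formal charges, minus on N5 and plus on N8, and the molecule is neutral overall. C9 bears O6, N5 and the fluorinated ring. C3 bears N8 and the phenyl ring. Neither carbon carries a hydrogen. O6 and C3 are the two ends of the chain, and they are the atoms that join. C3-O6 is the new bond, the one bond that forms in this step, and no bond breaks as drawn. The other three changes are changes of order. N5-C9, single in the reactant, gains double-bond character. C3-N8 gives up its triple bond and C9-O6 its double bond, and each becomes a bond of the new ring.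

The product `Fc1cc(F)cc(-[c:9]2[n:5][n:8][c:3](-c3ccccc3)[o:6]2)c1` has a new five-membered ring of two carbon atoms, two nitrogen atoms and one oxygen atom, and it carries no formal charges. In it O6 bridges C3 and C9, and each of these carbons keeps its ring substituent.

Electronic energies in the gas phase, barriers from the reactant at its lowest located minimum; both levels on geometries from B3LYP-D3(BJ)/def2-SVP. From B3LYP/def2-SVP to B3LYP-D3(BJ)/def2-SVP this step's barrier goes from 8.0 kcal/mol to 6.8 kcal/mol: by -1.2 kcal/mol. Of its class 44 steps are computed alike: for them that move has a median of -1.2 kcal/mol, and eight of ten lie between -1.3 kcal/mol and -0.9 kcal/mol: this step lies inside that span. A next step of this class computed alike: its barrier at B3LYP/def2-SVP plus the class's median, give or take 0.3 kcal/mol, is what to expect at B3LYP-D3(BJ)/def2-SVP: it held in eight of ten or more of these steps. On this step itself 8.0 kcal/mol with the median added gives 6.8 kcal/mol, 0.0 kcal/mol from the 6.8 kcal/mol at B3LYP-D3(BJ)/def2-SVP: within that allowance.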